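`CC(=O)[C:4]#[N+:6][O-:3].C[CH:5]=[CH2:9]`

Look at the ring of atoms in which the bonds change: O3, N6, C4, C9 and C5, a ring of five atoms at the saddle point. Three of them come from `CC(=O)[C:4]#[N+:6][O-:3]`, where C4 carries an acetyl group and is drawn with a triple bond to N6, and N6 holds O3 with its formal negative charge. The other two come from `C[CH:5]=[CH2:9]`, where C5 bears a methyl group and C9 is the methylene end of the double bond.

What has to happen to reach `CC(=O)[C:4]1=[N:6][O:3][C@H:5](C)[CH2:9]1`? Two new bonds are needed. C4-C9 forms between the carbon next to the acetyl group and the methylene end. O3-C5 forms between the oxygen and the carbon with the methyl group. Inside the two molecules, C4-N6 drops to a double bond and C9-C5 drops to a single bond. You can read all of that off the drawings, and the drawn product holds a five-membered ring with the methyl group next to the oxygen.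

What the drawings do not tell you is the height of the climb. A convention is needed before any energy appears: what follows is electronic energy at B3LYP-D3(BJ)/def2-SVP in the gas phase wherever nothing else is named, with each barrier counted from the separated molecules. The saddle point and the minima on both sides were optimised at B3LYP-D3(BJ)/def2-SVP, and every other level is a single point on those geometries. How high is the barrier at the geometry's own level? The calculation finds a barrier of 4.7 kcal/mol in electronic energy above the separated molecules at B3LYP-D3(BJ)/def2-SVP in the gas phase. And what lies on the product side? There you meet a reaction energy in electronic energy between the separate, relaxed molecules of the two sides at B3LYP-D3(BJ)/def2-SVP in the gas phase that comes to -49.7 kcal/mol.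

Now the question of the day: what number do you get for the same saddle point at another level? Keep the basis set of the geometry and take another functional. That single point yields a barrier of 8.5 kcal/mol in electronic energy above the separated molecules at ωB97X-D/def2-SVP//B3LYP-D3(BJ)/def2-SVP in the gas phase. As for the shift, in electronic energy in the gas phase, the change from B3LYP-D3(BJ)/def2-SVP to ωB97X-D/def2-SVP//B3LYP-D3(BJ)/def2-SVP raises the barrier, counted from the separated molecules, by 3.9 kcal/mol. Its product side comes with a reaction energy in electronic energy between the separate, relaxed molecules of the two sides at ωB97X-D/def2-SVP//B3LYP-D3(BJ)/def2-SVP in the gas phase that comes to -56.0 kcal/mol.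

Next come the two levels with the triple-zeta basis set. What does the related one of them say? You obtain a barrier of 9.2 kcal/mol in electronic energy above the separated molecules at ωB97M-V/def2-TZVP//B3LYP-D3(BJ)/def2-SVP in the gas phase. Against the geometry's own level, in electronic energy in the gas phase, the change from B3LYP-D3(BJ)/def2-SVP to ωB97M-V/def2-TZVP//B3LYP-D3(BJ)/def2-SVP raises the barrier, counted from the separated molecules, by 4.5 kcal/mol. For the whole step this level has a reaction energy in electronic energy between the separate, relaxed molecules of the two sides at ωB97M-V/def2-TZVP//B3LYP-D3(BJ)/def2-SVP in the gas phase that comes to -56.3 kcal/mol.

One level remains. Its answer for the climb is a barrier of 10.8 kcal/mol in electronic energy above the separated molecules at M06-2X/def2-TZVP//B3LYP-D3(BJ)/def2-SVP in the gas phase. For the whole step it has a reaction energy in electronic energy between the separate, relaxed molecules of the two sides at M06-2X/def2-TZVP//B3LYP-D3(BJ)/def2-SVP in the gas phase that comes to -53.6 kcal/mol. And the shift? Here, in electronic energy in the gas phase, the change from B3LYP-D3(BJ)/def2-SVP to M06-2X/def2-TZVP//B3LYP-D3(BJ)/def2-SVP raises the barrier, counted from the separated molecules, by 6.1 kcal/mol.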